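Two bonds have to be made in `CCC[N+:4]#[C-:8].Cl[c:1]1[n:10][n:11][c:7](Cl)[n:9][n:2]1>>CCC[N:4]=[C:8]1[C@@:1]2(Cl)[N:10]=[N:11][C@:7]1(Cl)[N:9]=[N:2]2`: C8-C1 and C8-C7. The step drawn here, read from left to right, is a [4+1] cycloaddition of an isocyanide to a 1,2,4,5-tetrazine.

Both new bonds start from one atom, C8, the terminal carbon of the isocyanide `[C-:8]#[N+:4]CCC`. As drawn, C8 carries the formal negative charge and N4 the formal positive charge, and the propyl chain stands on N4. The other partner, the tetrazine `Cl[c:1]1[n:10][n:11][c:7](Cl)[n:9][n:2]1`, is a six-membered ring of four nitrogen atoms and two carbon atoms, and each of the two carbon atoms bears a chlorine atom. These carbons are C1 and C7. They are linked through N2 and N9 along one side of the ring and through N10 and N11 along the other. In the drawn product `CCC[N:4]=[C:8]1[C@:1]2(Cl)[N:2]=[N:9][C@@:7]1(Cl)[N:11]=[N:10]2`, C8 bridges C1 and C7, and each of these two carbons keeps its chlorine atom and has four single bonds.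

No bond is drawn as broken outright; the remaining changes are changes of bond order. C1-N2, C1-N10, N9-C7 and C7-N11 each drop to a single bond, while N2-N9 and N11-N10 each rise to a double bond. C8-N4, a triple bond in the isocyanide, is a double bond in the product. The structures leave open the height of the barrier and the place of the transition state along the path.

The level is B3LYP-D3(BJ)/def2-SVP in the gas phase, the energies are given in electronic energy and a barrier is counted from the complex of the two partners, unless something else is named. By bond order is meant the Wiberg bond order in the IAO basis, by charge the IAO charge.

The atoms to look at are C8, C1 and C7. At 2% of the stretch of the path in which the bonds change, the electronic energy at B3LYP-D3(BJ)/def2-SVP in the gas phase is 6.2 kcal/mol above the complex of the two partners, with C8-C1 at 2.60 Å (bond order 0.05), C8-C7 at 2.65 Å (0.05).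

Where does the transition state lie? The transition state comes at 50% of the stretch of the path in which the bonds change. How far have the bond changes come there? Judged by how far the bond changes have come at the transition state, 47% on average (under 40% early, over 60% late), the transition state is central; the per cent of the stretch says where it lies on the way, which is another measure. The path runs in one stage.

How high is the barrier? The computed climb comes out as a 17.9 kcal/mol barrier in electronic energy above the complex of the two partners at B3LYP-D3(BJ)/def2-SVP in the gas phase, beside a 19.6 kcal/mol barrier in electronic energy above the complex of the two partners at ωB97M-V/def2-TZVP//B3LYP-D3(BJ)/def2-SVP in the gas phase.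

The bonds to read at the transition state are C8-C1 and C8-C7. At 50% of the stretch of the path in which the bonds change, the electronic energy at B3LYP-D3(BJ)/def2-SVP in the gas phase is 17.9 kcal/mol above the complex of the two partners, with C8-C1 at 2.10 Å (bond order 0.34), C8-C7 at 1.97 Å (0.42).

The point at 50% of that stretch is not the path's end: its energy stands 11.7 kcal/mol above the minimum at the product end of the path. The calculation gives a reaction energy that comes to 6.2 kcal/mol in electronic energy between the minima at the two ends of the path at B3LYP-D3(BJ)/def2-SVP in the gas phase.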